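Look at the two aldehydes you are given, `[O:9]=[CH:4]C1CCC1` and `[O:9]=[CH:4]c1cc(F)cc(F)c1`. Each meets the same ketene, `O=[C:2]=[CH:7]Cl`, whose central carbon C2 carries the ketene oxygen and whose end carbon C7 carries the chlorine. What differs? Only the group on the aldehyde carbon C4: a cyclobutyl ring in one member, a 3,5-difluorophenyl ring in the other. That group stands directly on a reacting atom. C7-C4 forms and C2-O9 forms. The product, `O=C1O[C@@H](C2CCC2)[C@H]1Cl`, has a four-membered ring.

What should the group on C4 do to the barrier? The forecaster reasoned that O9 would attack C2 ahead of the closure at C4. The forecaster judged that the barrier would depend mainly on how well that oxygen could donate. A cyclobutyl group would keep the oxygen lone pairs high in energy and would offer no conjugation to give up. The 3,5-difluorophenyl ring should conjugate with the carbonyl, and its two fluorines should pull electron density off O9. The forecaster concluded that the cyclobutyl member would have the lower barrier. It also guessed how large the gap would be.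

What follows is electronic energy at ωB97M-V/def2-TZVP on geometries from B3LYP-D3(BJ)/def2-SVP in the gas phase wherever nothing else is named, with each barrier counted from the separated molecules. Now the order of the two members: the blind forecast that the cyclobutyl member would have the lower barrier holds: the barrier in electronic energy above the separated molecules at ωB97M-V/def2-TZVP//B3LYP-D3(BJ)/def2-SVP in the gas phase for the cyclobutyl member, 16.6 kcal/mol, is lower than that for the 3,5-difluorophenyl member, 19.1 kcal/mol. The blind forecast of 2.0 kcal/mol for the gap by which the cyclobutyl member would lie below the other, both barriers taken in electronic energy above the separated molecules at ωB97M-V/def2-TZVP//B3LYP-D3(BJ)/def2-SVP in the gas phase, came out 0.5 kcal/mol too small, which counts as a hit. With the group on C4 as the one change, the barrier in electronic energy above the separated molecules at ωB97M-V/def2-TZVP//B3LYP-D3(BJ)/def2-SVP in the gas phase of the cyclobutyl member lies 2.5 kcal/mol below that of the 3,5-difluorophenyl member.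

Now you turn to the transition states. By bond order is meant the Wiberg bond order in the IAO basis, at B3LYP-D3(BJ)/def2-SVP. Where on the path do they stand? The transition state is early in both members.

Which bonds do you ask about? Start where the group sits, with C7-C4, then take C2-O9. How far has each come? The two members are about the same in the mean share of their change in bond order that the two forming bonds have made, the share of its change in bond order that C7-C4 has made and the share of its change in bond order that C2-O9 has made, all at the transition state. At the transition state of the 3,5-difluorophenyl member, C7-C4 is less advanced than C2-O9.

How evenly do the two bonds change? The synchronicity at the transition state of the cyclobutyl member, 0.73, is larger than that at the transition state of the 3,5-difluorophenyl member, 0.66.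

And where does the step end? The reaction energy in electronic energy between the separate, relaxed molecules of the two sides at ωB97M-V/def2-TZVP//B3LYP-D3(BJ)/def2-SVP in the gas phase for the 3,5-difluorophenyl member, -34.8 kcal/mol, is higher than that for the cyclobutyl member, -39.3 kcal/mol.

Finally, what do you see at the level used for the geometries? The cyclobutyl member has a barrier of 12.1 kcal/mol in electronic energy above the separated molecules at B3LYP-D3(BJ)/def2-SVP in the gas phase for the cyclobutyl member. The 3,5-difluorophenyl member comes to a barrier of 13.1 kcal/mol in electronic energy above the separated molecules at B3LYP-D3(BJ)/def2-SVP in the gas phase for the 3,5-difluorophenyl member.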